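Let us start with what the forecaster has on the board and what it lacks. It sees the two drawn molecules, the product, and the bonds that change. It sees no energy, no length and no bond order. Partner A is `C[CH3:6]`, which bears C6 and H6, and partner B is `CC(=O)[N:1]=[C:3]=N`, which bears N1 and C3. The product is `[H]/N=[C:3](\[CH2:6]C)[NH:1]C(C)=O`. Reading the drawings, C6-C3 forms, N1-H6 forms and C6-H6 breaks. The acetyl group sits on N1, and C3 stands between two nitrogens. The reacting atoms C6, H6, N1 and C3 close a ring of four atoms at the transition state.

Now the reasoning toward a barrier. The forecaster reasoned that the bond from carbon to hydrogen in the alkane is strong and unpolarised, and that nothing next to C6 would steady a developing charge there. It thought that the acetyl group should make N1 the weaker base of the two nitrogens, and that the same group should make C3 a better electrophile. The forecaster argued that the ring of four would push the moving hydrogen off the axis of both bonds, which it expected to cost energy. With no catalyst drawn, the forecaster concluded that the climb would be steep.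

Then the geometry. The forecaster thought that the new bond between the carbons should be developed enough for N1 to take the hydrogen, yet it expected that bond to stay long at the saddle point. The hydrogen was pictured by the forecaster as roughly midway in transit. The forecaster judged that the barrier would outweigh the driving force, so it expected a transition state that looks like neither end, a central one.

We turn to the calculation and begin with the geometry. In the optimised saddle point we find C6-C3 at 1.97 Å at the transition state, against C6-C3 at 1.52 Å at the product end of the path. On that carbon-carbon distance, the blind forecast of 2.20 Å for C6-C3 at the transition state came out 0.23 Å too long. The hydrogen comes next: the same structure has N1-H6 at 1.39 Å. The forecast of 1.40 Å for N1-H6 came out 0.01 Å too long, which counts as a hit. On the other side of H6 we read C6-H6 at 1.32 Å, and the path starts with C6-H6 at 1.10 Å at the reactant end of the path.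

How far have the bonds come? A word on terms: by bond order is meant the Wiberg bond order in the IAO basis, by charge the IAO charge, at B3LYP-D3(BJ)/def2-SVP. For the three bonds in turn, C6-C3 stands at 45% of its change in bond order at the transition state, N1-H6 stands at 34% of its change in bond order and C6-H6 stands at 61% of its change in bond order. We also note that on average the three forming and breaking bonds stand at 47% of their change in bond order. As to where the saddle point lies along the way, the blind forecast that the transition state would be central holds: the transition state is central.

What does it cost each molecule to reach that shape? Here we need energies, and our convention is this: barriers are counted from the separated molecules; unless something else is named they are given in electronic energy, in the gas phase, at ωB97M-V/def2-TZVP//B3LYP-D3(BJ)/def2-SVP. Splitting the climb between the two molecules, the electronic distortion energy of partner A at B3LYP-D3(BJ)/def2-SVP in the gas phase, 30.7 kcal/mol, and that of partner B, 29.9 kcal/mol, are about the same. Between the bent fragments the calculation has an electronic interaction energy of 7.7 kcal/mol between the two distorted partners at the transition state at B3LYP-D3(BJ)/def2-SVP in the gas phase. On the flow of electrons, partner A has given up 0.24 e of charge at the transition state.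

That leaves the height itself. Across the functionals, keeping the structures of the saddle point and of the minima on both sides as B3LYP-D3(BJ)/def2-SVP gave them, the barrier in electronic energy above the separated molecules in the gas phase is 68.4 kcal/mol at B3LYP-D3(BJ)/def2-SVP, 71.0 kcal/mol at M06-2X/def2-TZVP and 71.2 kcal/mol at ωB97M-V/def2-TZVP. For the last of these values, the blind forecast of 58.0 kcal/mol for the barrier in electronic energy above the separated molecules at ωB97M-V/def2-TZVP//B3LYP-D3(BJ)/def2-SVP in the gas phase came out 13.2 kcal/mol too low.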